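Here is today's step, and start with the bonds you have to make and break: `Fc1c(F)c(F)c([C:3]([CH:10]=[C:2]=[O:4])=[O:5])c(F)c1F.C[C:9](C(F)(F)F)=[O:7]>>C[C@:9]1(C(F)(F)F)[O:5][C:3](c2c(F)c(F)c(F)c(F)c2F)=[CH:10][C:2](=[O:4])[O:7]1`. What has to be made? O5-C9 forms and C2-O7 forms: the oxygen of the aryl ketone goes onto the carbonyl carbon of the other ketone, and that partner's oxygen goes onto the central carbon of the ketene unit. What has to be broken? No bond breaks outright here, so look at the double bonds. O5-C3 drops to a single bond, C10-C2 drops to a single bond, and C9-O7 drops to a single bond. C3-C10, drawn single on the left, rises to a double bond.

Now take the partners in turn. The ketene is `[O:4]=[C:2]=[CH:10][C:3](=[O:5])c1c(F)c(F)c(F)c(F)c1F`: C2 is its central carbon, with O4 on one side and C10 on the other. C10 bears one hydrogen and is joined to C3, the ketone carbon, which carries O5 and the pentafluorophenyl ring. The other partner is `C[C:9](=[O:7])C(F)(F)F`: its carbon C9 carries a methyl group, a trifluoromethyl group and O7.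

Where does all this lead? Walk round the product, `C[C@@:9]1(C(F)(F)F)[O:7][C:2](=[O:4])[CH:10]=[C:3](c2c(F)c(F)c(F)c(F)c2F)[O:5]1`: C9, O5, C3, C10, C2, O7, and back to C9. That makes a six-membered ring, with C9 between the two ring oxygens. C9 keeps its methyl group and its trifluoromethyl group, and it is now a stereocentre. The pentafluorophenyl ring stays on C3, and C10 keeps its one hydrogen. What about O4? O4-C2 is drawn double on both sides of the arrow, and O4 is the carbonyl oxygen of the product. All of these changes belong to one step, so you have one saddle point to ask about. How high is it?

Each number in a solvent rests on single points at the gas-phase geometries, in electronic energy at B3LYP-D3(BJ)/def2-SVP, and is set against the gas phase; the barrier is counted from the complex of the two partners; up to 0.5 kcal/mol counts as about the same. For this addition of the ketone to the ketene, the calculation gives a barrier of 6.3 kcal/mol in the gas phase. In acetonitrile the conductor-like model raises the barrier by 1.5 kcal/mol and SMD raises it by 1.2 kcal/mol. In toluene the conductor-like model raises the barrier by 0.8 kcal/mol and SMD raises it by 0.5 kcal/mol: the second counts as about the same as in the gas phase. In the conductor-like model the barrier comes out 0.7 kcal/mol higher in acetonitrile than in toluene. The charges are IAO charges. The labelled atoms are, as drawn, O5 and C3 of the aryl ketone, C10, C2 and O4 of the ketene unit, and C9 and O7 of the other ketone; at them O5-C9 and C2-O7 form, C3-C10 rises to a double bond, and O5-C3, C10-C2 and C9-O7 drop to single bonds. At the transition state the labelled atoms bear about as much charge, signs aside, as at the reactant end of the path. Take 100 steps computed alike whose labelled atoms bear about as much charge, signs aside, at the transition state: acetonitrile in the conductor-like model lowers the barrier in 55 of them, leaves it about the same in 33 and raises it in 12; this step is among the 12 with the higher barrier; in SMD acetonitrile raises this step's barrier.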